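On seeing the structures the forecaster thought of the lactone bridge. The step as drawn is `C[C:3]1=[CH:4][C@H:7]2[C:5](=O)[O:9][C@@H:8]1[CH:11]=[C:6]2c1ccco1>>C[c:3]1[cH:4][cH:7][c:6](-c2ccco2)[cH:11][cH:8]1.O=[C:5]=[O:9]`. As drawn, from left to right, this step is a retro-Diels-Alder loss of carbon dioxide from the bicyclic adduct of a 2-pyrone and an alkyne. The carbon ring runs C3, C4, C7, C6, C11 and C8, and C5 and O9 bridge it from C7 to C8. C4-C3 and C6-C11 are drawn double. A methyl group stands on C3, a furan ring stands on C6, and C5 carries the carbonyl oxygen. Two bonds break as drawn, C7-C5 and C8-O9. C5 and its two oxygens leave as carbon dioxide, and the ring carbons remain as a benzene ring.

Where on the path should the transition state stand? The forecaster reasoned that the driving force would be enormous. It expected a new benzene ring and a very stable small molecule to form in the same event. It argued that the gain in entropy should push the same way. It concluded that the transition state should be early, with the product geometry still remote.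

How should the stretching be shared between the two bonds? The forecaster reasoned that they would not break in step. It thought C7-C5 would be the weaker of the pair. It expected the electron deficiency developing at C7 to spread over the C6 alkene and, mistakenly, into the furan ring, which stands on the middle carbon of that allyl unit and cannot share a charge at C7; on that premise it expected C7-C5 to be clearly stretched at the transition state. It judged that C8-O9 would be more polar and would stretch less, since C3 next to C8 should donate only weakly.

And how high should the climb be? The forecaster reasoned that forming the benzene ring would ease it compared with a simple diene losing its partner. It thought the furan ring should help as well, and it expected the entropy gain to leave the free energy barrier below the enthalpic one. It pictured a step that heating would bring about and that room temperature would not.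

The calculation now speaks to the two bridge bonds. For the carbon-carbon bond of the bridge the optimised path has a C7-C5 distance of 1.55 Å at the reactant end of the path and a C7-C5 distance of 1.72 Å at the transition state. The forecast of 2.25 Å for C7-C5 is 0.53 Å longer than the calculated value. The carbon-oxygen bond of the bridge shows a C8-O9 distance of 1.47 Å at the reactant end of the path and a C8-O9 distance of 1.94 Å at the transition state. The forecast of 1.95 Å for C8-O9 is 0.01 Å longer than the calculated value and counts as a hit.

How far have the bonds come at the saddle point? By bond order is meant the Wiberg bond order in the IAO basis, by charge the IAO charge, at B3LYP-D3(BJ)/def2-SVP. The bridge carries a bond order of 0.68 for C7-C5 at the transition state and a bond order of 0.44 for C8-O9. In the ring, the drawn double bonds stand at a bond order of 1.70 for C4-C3 and a bond order of 1.57 for C6-C11. The departing fragment has a bond order of 1.39 for O9-C5. C7-C5 has covered 25% of the way to its product bond order, and C8-O9 has covered 51% of the way to its product bond order. The two breaking bonds have made 38% of their change in bond order on average. The blind forecast that the transition state would be early holds: this is an early transition state. As for the sequence, along the path C8-O9 changes before C7-C5, and the path runs in one stage. The calculation assigns a synchronicity of 0.65 at the transition state.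

What does the climb come to? Barriers are counted from the reactant at its lowest located minimum; unless something else is named they are given in free energy (low modes after Grimme, 1 M), in the gas phase, at ωB97M-V/def2-TZVP//B3LYP-D3(BJ)/def2-SVP. Across the step the calculation has a reaction energy in free energy (low modes after Grimme, 1 M) between the separate, relaxed molecules of the two sides at ωB97M-V/def2-TZVP//B3LYP-D3(BJ)/def2-SVP in the gas phase that comes to -53.2 kcal/mol. For the climb itself, keeping the structures of the saddle point and of the minima on both sides as B3LYP-D3(BJ)/def2-SVP gave them, the barrier in free energy (low modes after Grimme, 1 M) above the reactant at its lowest located minimum in the gas phase is 13.2 kcal/mol at B3LYP-D3(BJ)/def2-SVP, 18.8 kcal/mol at M06-2X/6-311+G(d,p), 19.8 kcal/mol at M06-2X/6-31G(d), 15.9 kcal/mol at PBE0-D3(BJ)/def2-TZVP and 18.5 kcal/mol at ωB97M-V/def2-TZVP. The blind forecast of 24.0 kcal/mol for the barrier in free energy (low modes after Grimme, 1 M) above the reactant at its lowest located minimum at ωB97M-V/def2-TZVP//B3LYP-D3(BJ)/def2-SVP in the gas phase lies 5.5 kcal/mol over the calculated value.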